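`COC(=O)[C:7]1=[C:5](c2cccnc2)[C@@H:8]2O[C@H:4]1[CH:1]=[CH:9]2`

Two groups stand on one carbon-carbon double bond of the reactant. C7 bears the methyl ester group, and C5 bears a pyridine ring, attached at the carbon two bonds from the ring nitrogen. Next to C7 stands C4, next to C5 stands C8, and each of these two carbons bears a single hydrogen.

What does the whole reaction look like as drawn? The drawn reaction is `COC(=O)[C:7]1=[C:5](c2cccnc2)[C@@H:8]2O[C@H:4]1[CH:1]=[CH:9]2>>COC(=O)[c:7]1[c:5](-c2cccnc2)[cH:8]o[cH:4]1.[CH:9]#[CH:1]`.

What ties the skeleton of the reactant together? An oxygen atom links C4 and C8. A two-carbon bridge with no substituent links them as well: C1 and C9 share a double bond, with C1 on C4 and C9 on C8. The drawn reactant is thus a six-membered carbon ring spanned by one oxygen atom.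

Which bonds must go to reach the right-hand side? Two bonds break, C8-C9 and C4-C1, and they are the two that tie the unsubstituted bridge to the rest of the skeleton.

What remains of each part? The bridge leaves as ethyne, `C#C`. The five-membered ring that contains the oxygen and both substituted carbons stays, and it ends as a furan with the ester group and the pyridine ring on neighbouring carbons, `COC(=O)c1cocc1-c1cccnc1`. The bonds to both groups stay in place, and so do the two carbon-oxygen bonds of the bridge.

How high does the saddle point between these structures lie?

Each number in a solvent rests on single points at the gas-phase geometries, in electronic energy at B3LYP-D3(BJ)/def2-SVP, and is set against the gas phase; the barrier is counted from the minimum at the reactant end of the path; up to 0.5 kcal/mol counts as about the same.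

This step has a barrier of 37.7 kcal/mol in the gas phase in the calculation.

The conductor-like model raises the barrier by 0.1 kcal/mol in acetonitrile and raises it by 0.1 kcal/mol in toluene: both count as about the same as in the gas phase.

SMD raises the barrier by 1.3 kcal/mol in acetonitrile and raises it by 1.5 kcal/mol in toluene.

The two continuum models part most for toluene: SMD gives a barrier 1.4 kcal/mol higher than the conductor-like model.

The charges are IAO charges.

The labelled atoms are C4 and C8, the carbons that bear the oxygen atom, C5 and C7, the carbons that bear the two groups, and C1 and C9 of the unsubstituted bridge; at them C8-C9 and C4-C1 break, C8-C5 rises to a double bond, C7-C4 rises to a double bond, C5-C7 drops to a single bond and C1-C9 rises to a triple bond.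

Signs aside, the labelled atoms bear about as much charge at the transition state as at the reactant end of the path.

Take 100 steps computed alike whose labelled atoms bear about as much charge, signs aside, at the transition state: acetonitrile in the conductor-like model lowers the barrier in 51 of them, leaves it about the same in 33 and raises it in 16; this step is among the 33 with about the same barrier; in SMD acetonitrile raises this step's barrier.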